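Start with what the forecaster had in front of it, and what it lacked. It lacked every number of the calculation. It had the structures, the bonds that change, the level and the medium. Here is the reaction as it saw it: `C1OCC12CC(C2)S(=O)(=O)c1[c:6]([O-:9])c(NC(=O)N[C@@H]2CCC=C2C)ccc1Cl.C=C[CH2:2][Br:4]>>N([C@H]1C(C)=CCC1)C(Nc1ccc(Cl)c([c:6]1[O:9][CH2:2]C=C)S(=O)(C1CC2(C1)COC2)=O)=O.[Br-:4]`.

The change drawn is an SN2 attack on an alkyl halide by an aryloxide.

Read the labels with me. O9 carries the negative charge and stands on C6 of the ring. The ring carbons on either side of C6 bear the urea nitrogen and the sulfonyl group. C2 is the methylene carbon of the allyl bromide, and Br4 sits on it. Between the two sides, O9-C2 forms and C2-Br4 breaks.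

What barrier would you put on this? The forecaster reasoned that attraction between the anion and the dipole of the allyl bromide would pull the partners together. It judged the oxygen a weak nucleophile because its charge would be spread into the ring and drained by the sulfonyl group and the chlorine. The forecaster expected the electronic energy of the transition state to lie near the separated level. It thought the allyl group and the bromide leaving group would help. The forecaster reasoned that bringing two molecules together would cost free energy through lost entropy, and that this term would dominate the barrier.

And the two changing bonds? The forecaster expected a fairly central transition state. It expected C2-Br4 to be stretched beyond its normal length. It expected O9-C2 to stay well above its final length, and it judged that typical of a delocalised oxygen nucleophile at an allylic carbon.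

Now you can open the calculation. A neural network potential named OrbMol v2 supplied both energies and geometries. Barriers count from the isolated molecules, as gas-phase free energy (low modes treated after Grimme, at 298 K and 1 atm), if nothing else is said.

How high is the step? The climb comes out as a 21.1 kcal/mol barrier. The blind guess of 14.0 kcal/mol for the barrier proved 7.1 kcal/mol too low. For the step as a whole, the computation gives a reaction energy that comes to 16.6 kcal/mol between the separate, relaxed molecules of the two sides. The path started from one initial conformer.

Turn now to the bonds. GFN2-xTB supplied the Wiberg bond orders and the charges. What happens on the bromine side? Compare C2-Br4 at 1.98 Å in the path's first minimum with a C2-Br4 distance of 2.61 Å at the transition state. The forecast of 2.40 Å for C2-Br4 proved 0.21 Å too short. The same structure has a C2-Br4 bond order of 0.38.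

What do you find around O9? The computed structure has a C6-O9 bond order of 1.28 and an O9-C2 bond order of 0.33. And the charge on the two partners? The substrate has given up charge at the transition state, and the allyl bromide has taken up charge at the saddle point.

What remains is the length of the new bond. The calculation sets O9-C2 at 1.46 Å at the product end beside an O9-C2 separation of 1.99 Å in the transition state. The forecast of 2.00 Å for O9-C2 ended up 0.01 Å too long. The potential imitates ωB97M-V with def2-TZVPD. In a polar solvent, which stabilises the halide ion, such an alkylation as a rule runs downhill; the uphill reaction energy holds for the gas phase.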